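As drawn, each of the two nitrogens next to the central carbon of `C(=Nc1ccccn1)=Nc1ccccn1` carries a pyridine ring, joined through the ring carbon beside the ring nitrogen, and the carbon of the acid `O=CO` carries one hydrogen, a carbonyl oxygen and a hydroxyl group. The reaction as drawn is `c1ccc([N:6]=[C:10]=[N:2]c2ccccn2)nc1.[O:5]=[CH:3][OH:4]>>c1ccc([NH:6]/[C:10](=[N:2]/c2ccccn2)[O:5][CH:3]=[O:4])nc1`. The step drawn here, read from left to right, is an addition of a carboxylic acid to a carbodiimide over a ring of six, giving the O-acylisourea. The central carbon, C10, holds double bonds to N6 and N2 and bears no hydrogen and no other group. The two ends of the carbodiimide are alike as drawn, each nitrogen having one double bond and one pyridine ring; the labels mark N6 as the end that receives the hydrogen. In the acid, C3 holds a double bond to O5 and a single bond to O4, and O4 holds the acidic hydrogen H4. The carbonyl oxygen O5 is the atom that bonds to C10, and the hydroxyl oxygen O4 is the atom that gives up H4. Two bonds form in this step: C10-O5 and N6-H4. One bond breaks: O4-H4. The N6-C10 bond drops to a single bond. In the acid part, O5-C3 drops to a single bond and C3-O4 rises to a double bond. In the product, N6 bears the former H4 beside its pyridine ring, and O5 links C10 to a formyl group made up of C3, its hydrogen and O4. Counted from the separated molecules: electronic energies, gas phase, geometries from B3LYP-D3(BJ)/def2-SVP throughout. This step's barrier reads 8.9 kcal/mol at B3LYP/def2-SVP and 3.5 kcal/mol at B3LYP-D3(BJ)/def2-SVP, a move by -5.4 kcal/mol. The 53 steps of its class computed alike show -4.8 kcal/mol in the median for that change, eight of ten between -5.6 kcal/mol and -4.3 kcal/mol: this step lies inside that span. For a next step of this class computed alike, add the class's median to its barrier at B3LYP/def2-SVP and allow 0.8 kcal/mol either way for the barrier at B3LYP-D3(BJ)/def2-SVP: eight of ten or more of the steps counted came within the allowance. Left as it stands, this step's 8.9 kcal/mol at B3LYP/def2-SVP lies 5.4 kcal/mol from its barrier at B3LYP-D3(BJ)/def2-SVP; adding the median gives 4.1 kcal/mol and leaves 0.6 kcal/mol: within the allowance. None of the 53 steps counted is this step. B3LYP-D3(BJ)/def2-SVP puts this step's barrier too low: on the same geometries ωB97M-V/def2-TZVP gives 11.4 kcal/mol.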